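`C1[C@H]2N[C@H]2[C@H:7]1[OH:3]`

Start with the groups at the reacting atoms: C7 is a secondary alcohol carbon, carrying the hydroxyl group O3-H3 and one hydrogen, H7, and its two neighbours are a methylene carbon and a methine carbon bonded to the nitrogen: `C1[C@H]2N[C@H]2[C@H:7]1[OH:3]>>[H][H].C1[C@H]2N[C@H]2[C:7]1=[O:3]`. The bonds that change in this step: a hydrogen-hydrogen bond forms, a carbon-hydrogen bond breaks, a hydrogen-oxygen bond breaks and a carbon-oxygen single bond becomes a double bond; the members of its class, steps that start from one molecule, drawn from two public data sets and recomputed here, share this pattern. The sorting looks at the changing bonds and at which of them share an atom, at nothing beyond in the molecule; the members hold up to 9 non-hydrogen atoms. The reactant is neutral and has five ring atoms, four carbons and one nitrogen. The four carbons form a four-membered ring with C7 as one member. The nitrogen carries one hydrogen and bridges the two adjacent methine carbons of that ring, closing a three-membered ring on their shared bond. O3 is bonded to C7, and H3 and H7 stand on these two neighbouring atoms, one on each. C7-H7 breaks and O3-H3 breaks. H3-H7 is the new bond, so the two hydrogens leave as one molecule of dihydrogen. At the saddle point H3, O3, C7 and H7 form a ring of four atoms. O3-C7 rises to a double bond. The organic product is a ketone on the four-membered ring: C7 now bears O3 as a carbonyl oxygen, beside its two ring neighbours. Gas phase, electronic energies, barriers from the minimum at the reactant end of the path; the geometries come from B3LYP-D3(BJ)/def2-SVP. Between B3LYP-D3(BJ)/def2-SVP and ωB97M-V/def2-TZVP this step's barrier moves by +2.4 kcal/mol: from 86.7 kcal/mol to 89.1 kcal/mol. The 106 steps of its class computed alike show +2.6 kcal/mol in the median for that change, eight of ten between +1.9 kcal/mol and +5.4 kcal/mol: this step lies inside that span. Here the allowance outweighs the class's median move, +2.6 kcal/mol; the barrier at ωB97M-V/def2-TZVP of a next step computed alike is estimated by its barrier at B3LYP-D3(BJ)/def2-SVP with the class's median added, give or take 2.8 kcal/mol: in the class itself that held for eight of ten or more of the steps. Left as it stands, this step's 86.7 kcal/mol at B3LYP-D3(BJ)/def2-SVP lies 2.4 kcal/mol from its barrier at ωB97M-V/def2-TZVP; adding the median gives 89.3 kcal/mol and leaves 0.2 kcal/mol: within the allowance. This step is one of the 106 steps counted.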